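The bonds to be made and broken are read from `C[n:6]1[n:3][n:8][c:5](-c2ccc(-c3ccc([N+](=O)[O-])cc3)o2)[n:7]1>>C[N-:6][N+:7]#[C:5]c1ccc(-c2ccc([N+](=O)[O-])cc2)o1.[N:3]#[N:8]`: every pair of atoms bonded on the right is already bonded on the left, and C5-N8 and N6-N3 break. The step drawn here, read from left to right, is a loss of dinitrogen from a 2-substituted tetrazole to a nitrile imine. The reactant `C[n:6]1[n:3][n:8][c:5](-c2ccc(-c3ccc([N+](=O)[O-])cc3)o2)[n:7]1` is built on a five-membered ring of four nitrogen atoms and one carbon atom, and its ring atoms run N6, N3, N8, C5, N7. N6 carries a methyl group. C5 carries a furan ring, bonded through a carbon next to the furan oxygen, and the other carbon next to that oxygen bears a para-nitrophenyl group. N3, N8 and N7 carry no substituent. Both bonds that break belong to the ring, and N3 and N8 stand between them. These two atoms make up the product `[N:3]#[N:8]`, a separate molecule with N3-N8 drawn as a triple bond. The three ring atoms that remain, C5, N7 and N6, form an open chain in the product `C[N-:6][N+:7]#[C:5]c1ccc(-c2ccc([N+](=O)[O-])cc2)o1`, running from the furan ring to the methyl group. In that chain C5-N7 is drawn as a triple bond. N7 bears a formal positive charge and N6 a formal negative charge, and each of the two products is neutral overall, as the reactant is. Throughout this class one molecule becomes two; both reaction energies are differences between the separate, relaxed molecules of the two sides, product side less reactant side; everything here is at B3LYP-D3(BJ)/def2-SVP in the gas phase, the geometries and harmonic frequencies too; 298.15 K, every species an ideal gas at 1 atm. A correction of -16.8 kcal/mol leads from this step's reaction energy of 24.6 kcal/mol in electronic energy to 7.8 kcal/mol in free energy. By itself the entropy term is -13.5 kcal/mol: each of the two products has translation and rotation of its own, where the one reactant had a single share; beside the entropy term stands -3.3 kcal/mol of zero-point energy and thermal enthalpy. Class aside, over 8,144 computed steps in which one molecule becomes two, none larger than 24 non-hydrogen atoms, the corrections centre on a median of -15.1 kcal/mol, with four in five between -17.1 kcal/mol and -13.3 kcal/mol; for a step whose class is not counted, that gives: electronic reaction energy less 15.1 kcal/mol, margin 2.0 kcal/mol. The margin is too narrow for some kinds of splitting, though, which take off about 18 kcal/mol. For the 274 steps counted in this class alone the correction has a median of -16.5 kcal/mol and spans -17.2 kcal/mol to -15.7 kcal/mol in four cases of five; this step's own correction lies inside that range. On a further step of the class the estimate of the reaction energy in free energy is its electronic reaction energy less 16.5 kcal/mol, give or take 0.8 kcal/mol, that range's farthest reach from its median; what the margin covers is the correction's spread, not the error of a reaction energy. The coarser rule, worked on this step, gives 9.5 kcal/mol where the calculation has 7.8 kcal/mol: 1.7 kcal/mol apart, inside the coarser rule's margin of 2.0 kcal/mol. The class's rule on this step: 24.6 kcal/mol less 16.5 kcal/mol gives 8.1 kcal/mol, 0.3 kcal/mol from the computed 7.8 kcal/mol, inside the class's margin of 0.8 kcal/mol; on this step the class's rule is the closer of the two.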